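The forecaster worked from drawings alone: it saw the reactant and the products, the bonds that change, the level, the medium and the question asked, and it saw no energy, no distance and no bond order of the calculation. The step as drawn is `CC(=O)N[C@H]1C[C@@H:8]2[CH:5]=[N:1][C@H:6]1[N:7]=[N:4]2>>CC(=O)N[C@H]1C[CH:8]=[CH:5][N:1]=[CH:6]1.[N:4]#[N:7]`. The step drawn here, read from left to right, is a retro-Diels-Alder loss of dinitrogen from the bicyclic adduct of an azine and an alkene.

In the reactant, C8 and C6 are bridgeheads joined by three bridges of two atoms each. One bridge is C5 and N1 with their double bond, and another is N4 and N7 with theirs. The third is saturated and consists of a methylene carbon and the carbon that carries the acetamido group, which is bonded to C6. C8-N4 and N7-C6 break, and N4-N7 rises to a triple bond as dinitrogen leaves. In the six-membered ring of the product, C8-C5 rises to a double bond, C6-N1 rises to a double bond and N1-C5 drops to a single bond.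

From these structures the forecaster reasoned that the two ends of the azo bridge should differ. It expected the lone pair on N1 to feed electron density toward C6 as N7-C6 loosened, and it expected this bond to run ahead and be the longer of the two at the transition state. To the forecaster, C8-N4 would gain an allylic-type delocalization from the double bond between C5 and N1. The forecaster judged that a nitrogen lone pair should stabilise a developing vacancy more than a conjugated double bond would, and it expected C8-N4 to lag. The forecaster thought that the push from the lone pair should ease the barrier, though the barrier would still be no trivial one. The forecaster concluded that a transition state with both bonds already elongated should stand at the centre of the path.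

The path starts with a C8-N4 distance of 1.51 Å at the reactant end of the path and an N7-C6 distance of 1.51 Å. The transition state shows a C8-N4 distance of 1.84 Å at the transition state, and the forecast of 2.10 Å for C8-N4 is 0.26 Å longer than the calculated value. At the other bridgehead the optimised structure has an N7-C6 distance of 1.80 Å; the forecast of 2.30 Å for N7-C6 is 0.50 Å longer than the calculated value. N7-C6 at the transition state, 1.80 Å, is shorter than C8-N4, 1.84 Å.

The distances are one measure of the change, and the electrons give another. By bond order is meant the Wiberg bond order in the IAO basis, by charge the IAO charge, at B3LYP-D3(BJ)/def2-SVP. On that scale the calculation has C8-N4 with a bond order of 0.57 at the transition state and N7-C6 with a bond order of 0.58. Within the ring the same structure has C8-C5 with a bond order of 1.24, C6-N1 with a bond order of 1.28 and N1-C5 with a bond order of 1.58, and the departing nitrogen pair has N4-N7 with a bond order of 2.32. C8-N4 has covered 39% of the way to its product bond order, and N7-C6 has covered 37% of the way to its product bond order. The two breaking bonds have made 38% of their change in bond order on average. The blind forecast that the transition state would be central does not hold: the transition state is early.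

On the balance between the two breaking bonds, C8-N4 and N7-C6 are about equally far along at the transition state, with a synchronicity of 0.98 at the transition state. Along the path C8-N4 and N7-C6 change together, and along the path the bonds change in one stage.

What remains is the energy of the step. What follows is electronic energy at M06-2X/def2-TZVP on geometries from B3LYP-D3(BJ)/def2-SVP in the gas phase wherever nothing else is named, with each barrier counted from the reactant at its lowest located minimum. For the whole step the calculation gives a reaction energy of -34.8 kcal/mol in electronic energy between the separate, relaxed molecules of the two sides at M06-2X/def2-TZVP//B3LYP-D3(BJ)/def2-SVP in the gas phase. The climb to the transition state comes out as a barrier of 9.6 kcal/mol in electronic energy above the reactant at its lowest located minimum at M06-2X/def2-TZVP//B3LYP-D3(BJ)/def2-SVP in the gas phase. The blind forecast of 29.0 kcal/mol for the barrier in electronic energy above the reactant at its lowest located minimum at M06-2X/def2-TZVP//B3LYP-D3(BJ)/def2-SVP in the gas phase lies 19.4 kcal/mol over the calculated value.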